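Let us start at the reactant end, with `Oc1ccc(/[CH:6]=[CH:4]\[CH2:2][O:9][CH:8]=[CH2:3])cc1` drawn on the board and every bond still as drawn. We have a phenol ring carrying an alkene, C6 and C4, then the methylene C2, then the ether oxygen O9, then the vinyl group with C8 and the terminal methylene C3. On the other side of the arrow stands `Oc1ccc([C@@H:6]([CH2:3][CH:8]=[O:9])[CH:4]=[CH2:2])cc1`, an aldehyde with a new stereocentre at C6.

We read off what has to happen. C3-C6 forms. O9-C2 breaks. Around these two, the drawn double bonds shift. C8-O9 rises to a double bond and becomes the carbonyl group of the aldehyde. C2-C4 rises to a double bond and becomes the terminal vinyl group. C3-C8 drops to a single bond, and C4-C6 drops to a single bond. Counting round, C3, C8, O9, C2, C4 and C6 are the reacting atoms, and at the transition state they form a ring of six atoms, which the calculation finds in the boat shape.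

That leaves us with questions which the drawing does not answer. How high is the climb? Where on the path does the transition state lie? And do the bond that forms and the bond that breaks change together, or one after the other?

Two conventions before we walk along the path. For the energies, what follows is electronic energy at B3LYP-D3(BJ)/def2-SVP in the gas phase wherever nothing else is named, with each barrier counted from the minimum at the reactant end of the path. For the bonds, by bond order is meant the Wiberg bond order in the IAO basis.

Now we move along from the reactant end and stop on the way up. What we want to look at here is the pair of distances across the ring, the ether bond on one side and the gap between the two carbon ends on the other. In the calculation, 23% into the stretch of the path in which the bonds change, the electronic energy at B3LYP-D3(BJ)/def2-SVP in the gas phase stands at 29.4 kcal/mol above the minimum at the reactant end of the path; C3-C6 is 2.68 Å long (bond order 0.10), O9-C2 is 1.83 Å long (0.58).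

Next we ask where the top is. Here the transition state lies at 41% of the stretch of the path in which the bonds change. For the height of that top the computed path shows a barrier of 32.8 kcal/mol in electronic energy above the minimum at the reactant end of the path at B3LYP-D3(BJ)/def2-SVP in the gas phase. On the same geometries, the second method yields a barrier of 40.2 kcal/mol in electronic energy above the minimum at the reactant end of the path at ωB97M-V/def2-TZVP//B3LYP-D3(BJ)/def2-SVP in the gas phase.

We go on past the top, toward the product end, and look at the same two contacts again, keeping an eye on the energy as well. At this stop, 75% into the stretch of the path in which the bonds change, the electronic energy at B3LYP-D3(BJ)/def2-SVP in the gas phase stands at 22.4 kcal/mol above the minimum at the reactant end of the path; C3-C6 is 2.07 Å long (bond order 0.66), O9-C2 is 2.39 Å long (0.07).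

With both stops side by side on the board, anyone here can compare the two bond orders for themselves. The remaining question is the sequence of the two bonds. As for that, along the path O9-C2 changes before C3-C6.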